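The one thing that differs between these two substrates is the fluorine pattern on the aryl ring: the 3,5-difluorophenyl member has a fluorine on each meta position, and the 2-fluorophenyl member has one fluorine on an ortho position. Drawn out, the 3,5-difluorophenyl member runs `C[Si-:6](C)[S@@H+:9]CCc1cc(F)cc(F)c1>>C[SiH:6](C)[S:9]CCc1cc(F)cc(F)c1`, and the 2-fluorophenyl member runs `C[Si-:6](C)[S@@H+:9]CCc1ccccc1F>>C[SiH:6](C)[S:9]CCc1ccccc1F`.

Read the drawings as you would any substrate. Si6 carries two methyl groups and a formal negative charge. S9, bonded to Si6, carries a formal positive charge, the hydrogen H9 and the chain to the ring. H9 moves across from S9 to Si6: the S9-H9 bond breaks and the Si6-H9 bond forms. Both formal charges are gone in the product.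

Where does the change sit? Neither the ring nor its fluorines stand on an atom that gains or loses a bond, or next to one. The ring hangs on S9 through two methylene carbons, and the fluorines lie out on the ring beyond them. Does a change out there reach the barrier at all? Does it alter how H9 is handed across? Does the end of the step register it?

For the energies, the setting, unless another is named: electronic energy, ωB97M-V/def2-TZVP//B3LYP-D3(BJ)/def2-SVP, the gas phase, with a barrier measured from the reactant at its lowest located minimum. In the calculation, going from the 3,5-difluorophenyl member to the 2-fluorophenyl member raises the barrier in electronic energy above the reactant at its lowest located minimum at ωB97M-V/def2-TZVP//B3LYP-D3(BJ)/def2-SVP in the gas phase by 1.1 kcal/mol, from 13.6 kcal/mol to 14.7 kcal/mol.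

Now the two transition states, one bond at a time. Bond orders are Wiberg bond orders in the IAO basis, at B3LYP-D3(BJ)/def2-SVP. The chain with the ring is attached at S9. The bond to ask about now is S9-H9. How much of its change has it made in each member? The share of its change in bond order that S9-H9 has made at the transition state of the 3,5-difluorophenyl member, 60%, is larger than that at the transition state of the 2-fluorophenyl member, 54%.

Then comes the other bond, Si6-H9, and the question of how evenly the two bonds change. The two members are about the same in the share of its change in bond order that Si6-H9 has made and the synchronicity, all at the transition state.

Within each member, how do the two bonds stand against each other? At the transition state of the 3,5-difluorophenyl member, Si6-H9 and S9-H9 are about equally far along, and at the transition state of the 2-fluorophenyl member, Si6-H9 and S9-H9 are about equally far along. For the pair of bonds, the two forming and breaking bonds have made 60% of their change in bond order on average at the transition state of the 3,5-difluorophenyl member, and the two forming and breaking bonds have made 55% of their change in bond order on average at the transition state of the 2-fluorophenyl member. And where on the path does the saddle point lie? The transition state is central in both members.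

Where does the step end? Both products are neutral, with the hydrogen on silicon and a sulfur that links silicon to the chain. In the calculation's energies, the reaction energy in electronic energy between the reactant and the product, each at its lowest located minimum at ωB97M-V/def2-TZVP//B3LYP-D3(BJ)/def2-SVP in the gas phase for the 2-fluorophenyl member, -54.2 kcal/mol, is higher than that for the 3,5-difluorophenyl member, -56.2 kcal/mol.

Here is a second computed pair of barriers to set beside the first. The barrier in electronic energy above the reactant at its lowest located minimum at B3LYP-D3(BJ)/def2-SVP in the gas phase for the 3,5-difluorophenyl member, 8.4 kcal/mol, is lower than that for the 2-fluorophenyl member, 11.0 kcal/mol.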